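What sits on the reacting atoms, before anything is said about the path? The reaction as drawn is `Fc1cccc(C[C:1]#[CH:5])c1.C[B:3](C)[Cl:4]>>C[B:3](C)/[CH:5]=[C:1](/Cc1cccc(F)c1)[Cl:4]`. C5 is the end carbon of the alkyne and carries one hydrogen. C1, its neighbour, carries a methylene group, and that methylene group leads to a benzene ring with a fluorine on it. B3 carries two methyl groups and Cl4. On the right, B3 stands on C5 and Cl4 stands on C1.

As drawn, from left to right, this step is a haloboration of an alkyne, boron and the halogen adding to one side over four centres. Two bonds form, C5-B3 and C1-Cl4, and one breaks, B3-Cl4. C5-C1 is drawn triple on the left and double on the right.

What has to be known before any barrier can be trusted? To begin with, where the structures come from: the saddle point and the minima on both sides were optimised at B3LYP-D3(BJ)/def2-SVP, and every other level is a single point on those structures. Three questions stay open. How high is the saddle point at each level? What energy lies between the two ends of the path? And how far apart do the levels lie for this one saddle point?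

Energies are given in electronic energy at B3LYP-D3(BJ)/def2-SVP in the gas phase and a barrier is counted from the complex of the two partners, unless something else is named. Start with the geometry's own level: the calculation finds an 18.8 kcal/mol barrier in electronic energy above the complex of the two partners at B3LYP-D3(BJ)/def2-SVP in the gas phase. What does the first single point say? It returns an 18.7 kcal/mol barrier in electronic energy above the complex of the two partners at B3LYP/def2-SVP//B3LYP-D3(BJ)/def2-SVP in the gas phase. And the second, with another functional and another basis set? That one comes to a 20.8 kcal/mol barrier in electronic energy above the complex of the two partners at ωB97M-V/def2-TZVP//B3LYP-D3(BJ)/def2-SVP in the gas phase.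

Now the two ends of the path, taken in the same order. The geometry's own level gives the step a -9.5 kcal/mol reaction energy in electronic energy between the minima at the two ends of the path at B3LYP-D3(BJ)/def2-SVP in the gas phase. The first single point has a -10.8 kcal/mol reaction energy in electronic energy between the minima at the two ends of the path at B3LYP/def2-SVP//B3LYP-D3(BJ)/def2-SVP in the gas phase, and the second has a -7.4 kcal/mol reaction energy in electronic energy between the minima at the two ends of the path at ωB97M-V/def2-TZVP//B3LYP-D3(BJ)/def2-SVP in the gas phase.

A sceptic still wants each barrier set against the geometry's own level, one single point at a time. In electronic energy in the gas phase, the change from B3LYP-D3(BJ)/def2-SVP to B3LYP/def2-SVP//B3LYP-D3(BJ)/def2-SVP moves the barrier, counted from the complex of the two partners, by 0.1 kcal/mol: the two values count as about the same. That leaves the second single point to ask about. In electronic energy in the gas phase, the change from B3LYP-D3(BJ)/def2-SVP to ωB97M-V/def2-TZVP//B3LYP-D3(BJ)/def2-SVP raises the barrier, counted from the complex of the two partners, by 2.0 kcal/mol.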